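In `FC(F)(F)[C:3](=[O:8])[CH-:7][N+:1]#[C:9]c1ccc(Cl)cc1>>FC(F)(F)[c:3]1[o:8][c:9](-c2ccc(Cl)cc2)[n:1][cH:7]1`, the left side has C3 carrying the trifluoromethyl group and a double bond to O8. The other neighbour of C3 is C7, a carbon with one hydrogen and a formal negative charge. C7 is joined to N1, which has a formal positive charge and a triple bond to C9, and C9 bears the chlorophenyl ring.

The step drawn here, read from left to right, is a ring closure of a C-acyl nitrile ylide to an oxazole.

What must change on the way across? The one new bond is C9-O8, and it closes the ring. C3-O8 drops to a single bond and C7-C3 gains double-bond character. C9-N1, a triple bond on the left, is a double bond on the right, and the product carries no formal charges.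

The saddle point and the minima on both sides were optimised at B3LYP-D3(BJ)/def2-SVP in the gas phase. How high is that saddle point above the reactant, and how far does the number differ from level to level? The setting, unless another is named: electronic energy, B3LYP-D3(BJ)/def2-SVP, the gas phase, with a barrier measured from the reactant at its lowest located minimum.

What do the other levels do to the barrier? Three of them are single points on the optimised structures. The first single point is a different functional with a different basis set: with B3LYP-D3(BJ)/def2-SVP as the reference, M06-2X/6-311+G(d,p)//B3LYP-D3(BJ)/def2-SVP moves the barrier, counted from the reactant at its lowest located minimum, by no more than 0.9 kcal/mol, in electronic energy in the gas phase: the two values count as about the same. The second keeps that basis set and takes ωB97X-D: with B3LYP-D3(BJ)/def2-SVP as the reference, ωB97X-D/6-311+G(d,p)//B3LYP-D3(BJ)/def2-SVP moves the barrier, counted from the reactant at its lowest located minimum, by no more than 0.2 kcal/mol, in electronic energy in the gas phase: the two values count as about the same. The third swaps the basis set: with B3LYP-D3(BJ)/def2-SVP as the reference, ωB97X-D/def2-TZVP//B3LYP-D3(BJ)/def2-SVP moves the barrier, counted from the reactant at its lowest located minimum, by no more than 0.5 kcal/mol, in electronic energy in the gas phase: the two values count as about the same.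

What are the barriers themselves? In the calculation, the reference value for this ring closure is a 1.3 kcal/mol barrier at B3LYP-D3(BJ)/def2-SVP in the gas phase, in electronic energy, above the reactant at its lowest located minimum. The first single point comes out at a 2.2 kcal/mol barrier at M06-2X/6-311+G(d,p)//B3LYP-D3(BJ)/def2-SVP in the gas phase, in electronic energy, above the reactant at its lowest located minimum. The second stands at a 1.5 kcal/mol barrier at ωB97X-D/6-311+G(d,p)//B3LYP-D3(BJ)/def2-SVP in the gas phase, in electronic energy, above the reactant at its lowest located minimum. The third stands at a 1.8 kcal/mol barrier at ωB97X-D/def2-TZVP//B3LYP-D3(BJ)/def2-SVP in the gas phase, in electronic energy, above the reactant at its lowest located minimum.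

And what separates the two ends of the step? The geometry's own level has a reaction energy of -39.4 kcal/mol at B3LYP-D3(BJ)/def2-SVP in the gas phase, in electronic energy, between the reactant and the product, each at its lowest located minimum. The first single point has a reaction energy of -44.5 kcal/mol at M06-2X/6-311+G(d,p)//B3LYP-D3(BJ)/def2-SVP in the gas phase, in electronic energy, between the reactant and the product, each at its lowest located minimum. The second has a reaction energy of -44.3 kcal/mol at ωB97X-D/6-311+G(d,p)//B3LYP-D3(BJ)/def2-SVP in the gas phase, in electronic energy, between the reactant and the product, each at its lowest located minimum. The third has a reaction energy of -44.8 kcal/mol at ωB97X-D/def2-TZVP//B3LYP-D3(BJ)/def2-SVP in the gas phase, in electronic energy, between the reactant and the product, each at its lowest located minimum.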